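A: Start from the drawing, `C[N:9]([C:1](=O)O)/[C:6](N)=[CH:5]\N`. N9 bears a methyl group, the carboxylic acid carbon C1 and the alkene carbon C6. C6 carries an amino group and is doubly bonded to C5, which holds a hydrogen and a second amino group.

B: And in the product, `C/[N:9]=[C:6](\N)[CH:5](N)[C:1](=O)O`?

A: The acid group sits on C5. C1-N9 breaks and C5-C1 forms. C6-N9 rises to a double bond, and C5-C6 drops to a single bond. N9 keeps its methyl group, and C6 keeps its amino group.

B: So the acid carbon shifts from nitrogen to carbon across C6. Which atoms take part at the saddle point?

A: C1, N9, C6 and C5; at the saddle point the reacting atoms form a ring of four atoms.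

B: Where do the geometries come from?

A: The saddle point and the minima on both sides of it were optimised at B3LYP-D3(BJ)/def2-SVP in the gas phase. Every other level is a single point on those structures.

B: Then the open questions are these. How high is the barrier at the geometry's own level? What does the dispersion term do to it? What does each of the two levels with the triple-zeta basis do to it?

A: One convention comes ahead of any energy: what follows is electronic energy at B3LYP-D3(BJ)/def2-SVP in the gas phase wherever nothing else is named, with each barrier counted from the minimum at the reactant end of the path.

B: Begin with the dispersion term.

A: There, at B3LYP-D3(BJ)/def2-SVP, in electronic energy, the D3(BJ) dispersion term moves the barrier, counted from the minimum at the reactant end of the path, by 0.4 kcal/mol, which counts as about the same.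

B: Next the single points with other names. What happens on going to M06-2X/def2-TZVP?

A: For that one, set against B3LYP-D3(BJ)/def2-SVP, M06-2X/def2-TZVP//B3LYP-D3(BJ)/def2-SVP raises the barrier, counted from the minimum at the reactant end of the path, by 1.4 kcal/mol, both in electronic energy in the gas phase.

B: And the remaining level?

A: In that case, set against B3LYP-D3(BJ)/def2-SVP, ωB97M-V/def2-TZVP//B3LYP-D3(BJ)/def2-SVP moves the barrier, counted from the minimum at the reactant end of the path, by 0.8 kcal/mol, which counts as about the same, both in electronic energy in the gas phase.

B: Now the barriers themselves, for this one saddle point and in the same order of levels.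

A: For the shift of the acid group from N9 to C5, the barrier in electronic energy above the minimum at the reactant end of the path in the gas phase, always with the saddle point and the minima on both sides as optimised at B3LYP-D3(BJ)/def2-SVP, comes to 50.8 kcal/mol at B3LYP-D3(BJ)/def2-SVP, 50.4 kcal/mol at B3LYP/def2-SVP, 52.1 kcal/mol at M06-2X/def2-TZVP and 50.0 kcal/mol at ωB97M-V/def2-TZVP.

B: What of the energy between the two minima at the geometry's own level?

A: The calculation finds a -9.8 kcal/mol reaction energy in electronic energy between the minima at the two ends of the path at B3LYP-D3(BJ)/def2-SVP in the gas phase.

B: With the dispersion term left out?

A: The same pair of minima then shows a -10.2 kcal/mol reaction energy in electronic energy between the minima at the two ends of the path at B3LYP/def2-SVP//B3LYP-D3(BJ)/def2-SVP in the gas phase.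

B: And the two triple-zeta single points?

A: One of them has a -9.1 kcal/mol reaction energy in electronic energy between the minima at the two ends of the path at M06-2X/def2-TZVP//B3LYP-D3(BJ)/def2-SVP in the gas phase.

B: The other?

A: It comes out as a -11.7 kcal/mol reaction energy in electronic energy between the minima at the two ends of the path at ωB97M-V/def2-TZVP//B3LYP-D3(BJ)/def2-SVP in the gas phase.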